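The question is what the reaction drawn as `C[C:8]([O:6][CH2:1][C:7](c1ccc(F)cc1)=[CH2:2])=[S:3]>>C[C:8](=[O:6])[S:3][CH2:2][C:7](c1ccc(F)cc1)=[CH2:1]` changes between its two sides, and how far apart those two sides lie. Two groups stand beside the reacting atoms: a methyl group on C8 and a para-fluorophenyl group on C7. The reactant is `[CH2:2]=[C:7]([CH2:1][O:6][C:8](C)=[S:3])c1ccc(F)cc1` and the product is `[CH2:1]=[C:7]([CH2:2][S:3][C:8](C)=[O:6])c1ccc(F)cc1`. As drawn, from left to right, this step is a [3,3] rearrangement of an O-allylic thiono compound to the S-allylic thiolo compound, drawn as one step. Each side holds one molecule, and the two molecules are isomers. The reactant carries its allyl unit on oxygen: O6 bridges C8 and the methylene carbon C1, sulfur S3 is terminal on C8, and C2 is the terminal methylene of the alkene. The product carries the allyl unit on sulfur: S3 bridges C8 and the methylene carbon C2, O6 is terminal on C8 as a carbonyl oxygen, and C1 is the terminal methylene. The bond new on the product side is S3-C2, and the bond gone from the reactant side is O6-C1. In the same step, C8-O6 rises to a double bond and S3-C8 drops to a single bond. At the other end of the drawing, C1-C7 rises to a double bond and C7-C2 drops to a single bond. Both reaction energies are differences between the reactant and the product, each at its lowest located minimum, product side less reactant side; in this class one molecule becomes another; energies, geometries and harmonic frequencies alike come from B3LYP-D3(BJ)/def2-SVP, gas phase; each species counts as an ideal gas at 1 atm, 298.15 K. For this step the calculation gives a reaction energy of -12.6 kcal/mol in electronic energy and of -14.0 kcal/mol in free energy: its correction is -1.4 kcal/mol. By itself the entropy term is -0.7 kcal/mol: no molecule is gained or lost, so little free motion is traded for vibration or back; the remaining -0.7 kcal/mol of the correction comes from zero-point energy and thermal enthalpy. For the 14,077 computed steps of whatever class in which one molecule becomes another, the largest with 26 non-hydrogen atoms, the corrections have their median at 0.0 kcal/mol; -1.7 kcal/mol to +2.8 kcal/mol holds four in five; a step of an unknown class can go by its electronic reaction energy alone, give or take 2.8 kcal/mol. Set apart as this class, 344 counted steps show a median correction of -1.0 kcal/mol, with -1.8 kcal/mol to -0.2 kcal/mol for four in five; this step's own correction lies inside that range. For a further step of the class: take 1.0 kcal/mol off its electronic reaction energy to obtain the one in free energy; margin 0.8 kcal/mol, as far as that range reaches from the median; the margins told here describe the correction's spread, not the reaction energy's accuracy. This step by the coarser rule: -12.6 kcal/mol unchanged, against -14.0 kcal/mol from the calculation, a gap of 1.4 kcal/mol, inside that rule's margin of 2.8 kcal/mol. With the class's median instead, -12.6 kcal/mol less 1.0 kcal/mol makes -13.6 kcal/mol, 0.4 kcal/mol away from the computed -14.0 kcal/mol, inside the class's margin of 0.8 kcal/mol; on this step the class's rule is the closer of the two.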